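What happens to the atoms of this molecule in its step, and how far is the barrier of that step corrected? Let us begin with the groups on the reacting atoms, as drawn in `C=[C:3]=[C:6]([OH:5])[CH2:1]O>>[H]/[O+:5]=[C-:6]\[C:3](=C)[CH2:1]O`. C6 carries a hydroxyl group through O5 and a hydroxymethyl group through C1, while C3 is the middle carbon of a chain of three carbons joined by two double bonds, with a methylene end as its other neighbour. What changes in this step is this: a carbon-carbon bond forms, a carbon-carbon bond breaks, a carbon-oxygen single bond becomes a double bond and a carbon-carbon double bond becomes a single bond; the class of this step holds steps that start from one molecule, taken from a public data set and computed anew, that share one pattern of such changes with it. The class takes in which changing bonds share an atom and leaves out all else in a structure; in size the members go up to 10 non-hydrogen atoms. Now let us put labels on those changes. The reactant is a neutral allene of four carbons and two oxygens, with no ring in the drawing. C1, which carries two hydrogens and a hydroxyl group of its own, is the carbon that changes partner: C1-C6 breaks and C1-C3 forms. C6-C3 drops to a single bond, and C6-O5 rises to a double bond. At the saddle point, three of the four labelled atoms form a ring, and the other labelled atom lies outside it. The product is drawn with two formal charges: O5 bears a hydrogen and the positive charge, and C6 bears the negative charge with only O5 and C3 as neighbours. C3 now bears the hydroxymethyl group through the new bond to C1. The two barriers told here count from the minimum at the reactant end of the path; in this class one molecule passes through the saddle point; all at B3LYP-D3(BJ)/def2-SVP, geometries and harmonic frequencies too, as an ideal gas at 298.15 K and 1 atm. A free energy of activation holds more than the electronic barrier: the changes in zero-point energy and thermal enthalpy, and the entropy change times minus the temperature. -1.2 kcal/mol: that is the correction of this step, whose barrier is 65.3 kcal/mol in electronic energy and 64.1 kcal/mol in free energy. The class is counted over 65 steps: their median correction is -1.3 kcal/mol, and four in five of them fall between -2.2 kcal/mol and -0.6 kcal/mol; the step told here lies inside that range. A margin of 0.9 kcal/mol around the electronic barrier less 1.3 kcal/mol took in at least four in five of these steps: keep it for a further step. Tried on this step: 65.3 kcal/mol with 1.3 kcal/mol taken off comes to 64.0 kcal/mol; the calculation gives 64.1 kcal/mol: 0.1 kcal/mol off, inside the margin.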